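`C1CC12[CH:9]=[CH:3][CH:6]=[CH:4]2.N#C[CH:5]=[CH2:2]`

Two carbon-carbon bonds have to be made, C9-C2 and C4-C5, and none has to be broken outright. They join the two ends of the diene unit of `C1CC12[CH:9]=[CH:3][CH:6]=[CH:4]2` to the two alkene carbons of `N#C[CH:5]=[CH2:2]`.

What happens to the bonds in between? C9-C3 and C6-C4 each drop to a single bond. C2-C5 drops to a single bond too. C3-C6 rises to a double bond. The result is `N#C[C@H:5]1[C@@H:4]2C3(CC3)[C@@H:9]([CH:3]=[CH:6]2)[CH2:2]1`, in which the cyano group stands on C5 and the three-membered ring is carried along unchanged.

What does the saddle point look like? The reacting atoms form a ring of six atoms, and its shape is endo.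

How high is the barrier? A convention comes before any figure: the level is ωB97M-V/def2-TZVP//B3LYP-D3(BJ)/def2-SVP in the gas phase and the energies are given in electronic energy, unless something else is named; a barrier is counted from the separated molecules. For this saddle point the calculation finds a 15.2 kcal/mol barrier in electronic energy above the separated molecules at ωB97M-V/def2-TZVP//B3LYP-D3(BJ)/def2-SVP in the gas phase.

What does the zero-point energy do to that figure? Here going from electronic energy to electronic energy with zero-point energy at B3LYP-D3(BJ)/def2-SVP in the gas phase raises the barrier, counted from the separated molecules, by 1.6 kcal/mol. The result is a 16.8 kcal/mol barrier in electronic energy with zero-point energy above the separated molecules at ωB97M-V/def2-TZVP//B3LYP-D3(BJ)/def2-SVP in the gas phase.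

And the step on to enthalpy? As computed, going from electronic energy to enthalpy at B3LYP-D3(BJ)/def2-SVP in the gas phase moves the barrier, counted from the separated molecules, by 0.8 kcal/mol, which counts as about the same.

How does the free energy compare? In this case going from electronic energy to free energy (harmonic, 1 atm) at B3LYP-D3(BJ)/def2-SVP in the gas phase raises the barrier, counted from the separated molecules, by 14.1 kcal/mol. The same saddle point then carries a 29.3 kcal/mol barrier in free energy (harmonic, 1 atm) above the separated molecules at ωB97M-V/def2-TZVP//B3LYP-D3(BJ)/def2-SVP in the gas phase.

Does the choice of standard state matter? With the other standard state, the harmonic treatment yields a 27.4 kcal/mol barrier in free energy (harmonic, 1 M) above the separated molecules at ωB97M-V/def2-TZVP//B3LYP-D3(BJ)/def2-SVP in the gas phase.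

What remains is the handling of the softest vibrations. In the treatment after Grimme, the entropy of each vibration lies between that of a harmonic oscillator and that of a free rotor, moving closer to the rotor as the vibration gets softer, while zero-point energy and enthalpy stay harmonic.

What does this treatment give for the present step? One value is a 27.6 kcal/mol barrier in free energy (low modes after Grimme, 1 M) above the separated molecules at ωB97M-V/def2-TZVP//B3LYP-D3(BJ)/def2-SVP in the gas phase. The other is a 29.5 kcal/mol barrier in free energy (low modes after Grimme, 1 atm) above the separated molecules at ωB97M-V/def2-TZVP//B3LYP-D3(BJ)/def2-SVP in the gas phase.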